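The reaction as drawn is `Clc1ccc([N:7]=[N+:5]=[N-:3])cc1.C/[CH:8]=[CH:4]/OC(F)(F)F>>C[C@H:8]1[N:7](c2ccc(Cl)cc2)[N:5]=[N:3][C@@H:4]1OC(F)(F)F`. In the azide, the chain of three nitrogens runs N7, N5, N3. N7 stands at one end and carries a para-chlorophenyl ring, while N3 stands at the other end and bears no group. In the alkene, C8 carries a methyl group and a hydrogen, and C4 carries a hydrogen and the trifluoromethoxy group, attached through its oxygen. The product joins N7 to C8 and N3 to C4, so a five-membered ring closes from N7, N5, N3, C4 and C8. The new bond N7-C8 links the aryl-bearing nitrogen to the methyl-bearing carbon. The new bond N3-C4 links the bare nitrogen to the carbon with the oxygen substituent. C8-C4 drops to a single bond, and so does N7-N5. The step drawn here, read from left to right, is a 1,3-dipolar cycloaddition of an azide to an alkene.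

The saddle point of this step and the minima on both sides were optimised at B3LYP-D3(BJ)/def2-SVP, and each other level is a single point on those geometries. How high does the saddle point stand above the two separated molecules? How much does that number differ from level to level? What energy separates the two sides of the step?

The setting, unless another is named: electronic energy, B3LYP-D3(BJ)/def2-SVP, the gas phase, with a barrier measured from the separated molecules. For the geometry's own level, the calculation gives a barrier of 16.5 kcal/mol at B3LYP-D3(BJ)/def2-SVP in the gas phase, in electronic energy, above the separated molecules. The first single point yields a barrier of 23.6 kcal/mol at B3LYP/6-31G(d)//B3LYP-D3(BJ)/def2-SVP in the gas phase, in electronic energy, above the separated molecules. The next two levels share one functional and differ in basis set. The first of them returns a barrier of 21.7 kcal/mol at M06-2X/6-311+G(d,p)//B3LYP-D3(BJ)/def2-SVP in the gas phase, in electronic energy, above the separated molecules. The second of them returns a barrier of 26.0 kcal/mol at M06-2X/def2-TZVP//B3LYP-D3(BJ)/def2-SVP in the gas phase, in electronic energy, above the separated molecules. The closing level brings a different functional again, and its computed value is a barrier of 23.4 kcal/mol at ωB97M-V/def2-TZVP//B3LYP-D3(BJ)/def2-SVP in the gas phase, in electronic energy, above the separated molecules.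

Now the two ends of the path. The geometry's own level assigns the step a reaction energy of -27.9 kcal/mol at B3LYP-D3(BJ)/def2-SVP in the gas phase, in electronic energy, between the separate, relaxed molecules of the two sides. The first single point assigns it a reaction energy of -22.2 kcal/mol at B3LYP/6-31G(d)//B3LYP-D3(BJ)/def2-SVP in the gas phase, in electronic energy, between the separate, relaxed molecules of the two sides. The pair of levels sharing a functional opens with a reaction energy of -31.6 kcal/mol at M06-2X/6-311+G(d,p)//B3LYP-D3(BJ)/def2-SVP in the gas phase, in electronic energy, between the separate, relaxed molecules of the two sides. Its second level has a reaction energy of -27.3 kcal/mol at M06-2X/def2-TZVP//B3LYP-D3(BJ)/def2-SVP in the gas phase, in electronic energy, between the separate, relaxed molecules of the two sides. The closing level has a reaction energy of -31.2 kcal/mol at ωB97M-V/def2-TZVP//B3LYP-D3(BJ)/def2-SVP in the gas phase, in electronic energy, between the separate, relaxed molecules of the two sides.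

How far does each barrier stand from the value at the geometry's own level? For the first single point, in electronic energy in the gas phase, the change from B3LYP-D3(BJ)/def2-SVP to B3LYP/6-31G(d)//B3LYP-D3(BJ)/def2-SVP raises the barrier, counted from the separated molecules, by 7.1 kcal/mol. Turning to the pair that shares a functional, in electronic energy in the gas phase, the change from B3LYP-D3(BJ)/def2-SVP to M06-2X/6-311+G(d,p)//B3LYP-D3(BJ)/def2-SVP raises the barrier, counted from the separated molecules, by 5.2 kcal/mol. For its second level, in electronic energy in the gas phase, the change from B3LYP-D3(BJ)/def2-SVP to M06-2X/def2-TZVP//B3LYP-D3(BJ)/def2-SVP raises the barrier, counted from the separated molecules, by 9.5 kcal/mol. For the closing level, in electronic energy in the gas phase, the change from B3LYP-D3(BJ)/def2-SVP to ωB97M-V/def2-TZVP//B3LYP-D3(BJ)/def2-SVP raises the barrier, counted from the separated molecules, by 6.9 kcal/mol.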